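`[CH:2]#[N+:5][CH2-:1].C[N:6](C)/[CH:9]=[CH:7]/C=O`

You have two bonds to make, C2-C7 and C1-C9, in this step: `[CH:2]#[N+:5][CH2-:1].C[N:6](C)/[CH:9]=[CH:7]/C=O>>C[N:6](C)[C@H:9]1[CH2:1][N:5]=[CH:2][C@@H:7]1C=O`. The step drawn here, read from left to right, is a 1,3-dipolar cycloaddition of a nitrile ylide to an alkene.

What are you looking at on the left? One partner, `[CH:2]#[N+:5][CH2-:1]`, is the nitrile ylide, a chain of three heavy atoms. C2 carries one hydrogen and a triple bond to N5, N5 carries the formal positive charge, and C1 is a methylene end with the formal negative charge. The other partner, `C[N:6](C)/[CH:9]=[CH:7]/C=O`, is the alkene, with its double bond between C7 and C9. C7 carries one hydrogen and an aldehyde group; C9 carries one hydrogen and a dimethylamino group, attached through N6.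

And on the right? You have a single molecule, `C[N:6](C)[C@H:9]1[CH2:1][N:5]=[CH:2][C@@H:7]1C=O`, a five-membered ring holding one nitrogen. The new bond C2-C7 joins the hydrogen-bearing end of the ylide to the carbon with the aldehyde group. The new bond C1-C9 joins the methylene end to the carbon with the dimethylamino group.

Which bonds are gone? None outright: C7-C9 drops to a single bond, and the triple bond between C2 and N5 is now a double bond, with both formal charges gone. C7 and C9 are drawn as stereocentres in the product.

The geometries come from B3LYP-D3(BJ)/def2-SVP and stay the same at both levels; electronic energies in the gas phase are used throughout; a reaction energy is the difference between the separate, relaxed molecules of the two sides. This step's reaction energy is -57.0 kcal/mol at M06-2X/def2-TZVP and -61.1 kcal/mol at ωB97M-V/def2-TZVP, a shift of -4.1 kcal/mol. Among the 262 steps counted for this class, the same change of level shifts the reaction energy by -3.8 kcal/mol in the median, by -4.3 kcal/mol to -3.4 kcal/mol in eight of ten; this step is among those counted and lies inside that span. For a further step of this class, the reaction energy at ωB97M-V/def2-TZVP is estimated as the one at M06-2X/def2-TZVP less 3.8 kcal/mol, give or take 0.5 kcal/mol (how far that span reaches from its median); what the margin covers is the shift's spread among the counted steps, not the error of either level. For this step the rule yields -57.0 kcal/mol less 3.8 kcal/mol, that is -60.8 kcal/mol, against -61.1 kcal/mol at ωB97M-V/def2-TZVP; the two values lie 0.3 kcal/mol apart, inside the margin.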